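`Br[C:9]#[N+:2][O-:6].C/[CH:8]=[CH:4]/CO`

Five atoms make the ring in which the bonds change: O6, N2, C9, C4 and C8. The step as drawn: `Br[C:9]#[N+:2][O-:6].C/[CH:8]=[CH:4]/CO>>C[C@H:8]1[O:6][N:2]=[C:9](Br)[C@@H:4]1CO`. As drawn, from left to right, this step is a 1,3-dipolar cycloaddition of a nitrile oxide to an alkene. Reading the drawing: C9 carries the bromine, C8 carries the methyl group, and C4 carries the hydroxymethyl group. C9-C4 forms, O6-C8 forms, N2-C9 drops from a triple to a double bond, and C4-C8 drops to a single bond.

Note to self: there is one saddle point here, but which number do I call its barrier? What kind of energy, and counted from where?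

Fixing the convention: Unless something else is named, an energy here is an electronic energy at ωB97M-V/def2-TZVP on geometries from B3LYP-D3(BJ)/def2-SVP in the gas phase and a barrier is counted from the separated molecules. The plain starting value is a 10.0 kcal/mol barrier at ωB97M-V/def2-TZVP//B3LYP-D3(BJ)/def2-SVP in the gas phase, in electronic energy, above the separated molecules. Now I go through the kinds of energy in turn. Zero-point energy comes next, with a 10.6 kcal/mol barrier at ωB97M-V/def2-TZVP//B3LYP-D3(BJ)/def2-SVP in the gas phase, in electronic energy with zero-point energy, above the separated molecules. Enthalpy brings a 9.9 kcal/mol barrier at ωB97M-V/def2-TZVP//B3LYP-D3(BJ)/def2-SVP in the gas phase, in enthalpy, above the separated molecules. Free energy brings a 22.1 kcal/mol barrier at ωB97M-V/def2-TZVP//B3LYP-D3(BJ)/def2-SVP in the gas phase, in free energy (harmonic, 1 atm), above the separated molecules.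

Grimme's treatment of low modes gives each vibration an entropy between that of a harmonic oscillator and that of a free rotor, nearer the rotor the softer the vibration, while zero-point energy and enthalpy stay harmonic. With that treatment the calculation has a 22.4 kcal/mol barrier at ωB97M-V/def2-TZVP//B3LYP-D3(BJ)/def2-SVP in the gas phase, in free energy (low modes after Grimme, 1 atm), above the separated molecules. Changing the standard state brings a 20.3 kcal/mol barrier at ωB97M-V/def2-TZVP//B3LYP-D3(BJ)/def2-SVP in the gas phase, in free energy (harmonic, 1 M), above the separated molecules. Keeping that standard state and treating the low modes after Grimme brings a 20.5 kcal/mol barrier at ωB97M-V/def2-TZVP//B3LYP-D3(BJ)/def2-SVP in the gas phase, in free energy (low modes after Grimme, 1 M), above the separated molecules.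

Now the starting point of the count. The two partners also form a complex, and that minimum is a zero of its own. Counting from it, the step has a 16.6 kcal/mol barrier at ωB97M-V/def2-TZVP//B3LYP-D3(BJ)/def2-SVP in the gas phase, in electronic energy, above the complex of the two partners. The same zero carries an 18.6 kcal/mol barrier at ωB97M-V/def2-TZVP//B3LYP-D3(BJ)/def2-SVP in the gas phase, in free energy (harmonic, 1 atm), above the complex of the two partners. With the low modes after Grimme it carries a 17.7 kcal/mol barrier at ωB97M-V/def2-TZVP//B3LYP-D3(BJ)/def2-SVP in the gas phase, in free energy (low modes after Grimme, 1 atm), above the complex of the two partners. As for the gap between the two zeros, counted from the complex of the two partners the barrier in electronic energy at B3LYP-D3(BJ)/def2-SVP in the gas phase is 9.1 kcal/mol higher than counted from the separated molecules. Keep basis-set superposition in mind: with a double-zeta basis, partners that sit close use each other's basis functions, so the complex and the saddle point both come out a few kcal/mol too low relative to the separated molecules.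

Where does the step lead? It ends at the five-membered ring of `C[C@H]1ON=C(Br)[C@@H]1CO`. The step has a reaction energy of -54.2 kcal/mol at ωB97M-V/def2-TZVP//B3LYP-D3(BJ)/def2-SVP in the gas phase, in electronic energy, between the minima at the two ends of the path. It also has a reaction energy of -44.8 kcal/mol at B3LYP-D3(BJ)/def2-SVP in the gas phase, in electronic energy, between the minima at the two ends of the path.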